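Methyl, cyano and chloro groups all stand next to the reacting bridgehead carbons of the bicycle in `C[C:1]1=[C:11](C#N)[C@@H:10]2[C:9](Cl)=[CH:5][C@H:2]1[CH2:6][CH2:7]2>>C[c:1]1[cH:2][cH:5][c:9](Cl)[cH:10][c:11]1C#N.[CH2:7]=[CH2:6]`. Bridgehead C2 is joined to C1, which carries the methyl group, and to C5, which carries a hydrogen. Bridgehead C10 is joined to C11, which carries the cyano group, and to C9, which carries the chlorine. C6 and C7 form the saturated bridge between the two bridgeheads. As drawn, from left to right, this step is a retro-Diels-Alder loss of an alkene from a bicyclooctadiene to an arene. Two bonds must break, C2-C6 and C10-C7. The carbons C1, C2, C5, C9, C10 and C11 remain as the ring of `Cc1ccc(Cl)cc1C#N`, and C6 and C7 leave as `[CH2:7]=[CH2:6]`, where C7-C6 rises to a double bond.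

From these structures one would expect the new benzene ring to pull the reaction energy below zero, against the cost of the single bonds given up. The forecaster reasoned that the ring would already gain part of its stabilisation at the saddle point, which should ease the barrier. The forecaster judged the methyl, cyano and chloro groups to be mostly spectators. It reasoned that ethylene would leave with no donor or acceptor assistance, and that this would keep the barrier up. The forecaster weighed these two influences against each other to reach its figure for the barrier.

Unless something else is named, barriers are counted from the reactant at its lowest located minimum and given in electronic energy, in the gas phase, at ωB97M-V/def2-TZVP//B3LYP-D3(BJ)/def2-SVP. The calculation gives a 37.6 kcal/mol barrier in electronic energy above the reactant at its lowest located minimum at ωB97M-V/def2-TZVP//B3LYP-D3(BJ)/def2-SVP in the gas phase. The blind forecast of 36.0 kcal/mol for the barrier in electronic energy above the reactant at its lowest located minimum at ωB97M-V/def2-TZVP//B3LYP-D3(BJ)/def2-SVP in the gas phase lies 1.6 kcal/mol under the calculated value and counts as a hit.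

The next kind of energy includes the vibrational ground state, and the saddle point then stands at a 34.5 kcal/mol barrier in electronic energy with zero-point energy above the reactant at its lowest located minimum at ωB97M-V/def2-TZVP//B3LYP-D3(BJ)/def2-SVP in the gas phase. Enthalpy brings a 35.0 kcal/mol barrier in enthalpy above the reactant at its lowest located minimum at ωB97M-V/def2-TZVP//B3LYP-D3(BJ)/def2-SVP in the gas phase. Free energy brings a 34.1 kcal/mol barrier in free energy (harmonic, 1 atm) above the reactant at its lowest located minimum at ωB97M-V/def2-TZVP//B3LYP-D3(BJ)/def2-SVP in the gas phase. The treatment of low modes gives a 34.1 kcal/mol barrier in free energy (low modes after Grimme, 1 atm) above the reactant at its lowest located minimum at ωB97M-V/def2-TZVP//B3LYP-D3(BJ)/def2-SVP in the gas phase. The standard state of a free energy for a dissolved species is the reference concentration at which its molecules are counted, set by convention to unit molarity. That reference gives a 34.1 kcal/mol barrier in free energy (harmonic, 1 M) above the reactant at its lowest located minimum at ωB97M-V/def2-TZVP//B3LYP-D3(BJ)/def2-SVP in the gas phase. With both choices in place, the figure is a 34.1 kcal/mol barrier in free energy (low modes after Grimme, 1 M) above the reactant at its lowest located minimum at ωB97M-V/def2-TZVP//B3LYP-D3(BJ)/def2-SVP in the gas phase. The geometry's own level offers the same comparison. The barrier, counted from the reactant at its lowest located minimum, falls by 3.1 kcal/mol when electronic energy with zero-point energy takes the place of electronic energy at B3LYP-D3(BJ)/def2-SVP in the gas phase. The barrier, counted from the reactant at its lowest located minimum, falls by 2.6 kcal/mol when enthalpy takes the place of electronic energy at B3LYP-D3(BJ)/def2-SVP in the gas phase. The barrier, counted from the reactant at its lowest located minimum, falls by 3.5 kcal/mol when free energy (harmonic, 1 atm) takes the place of electronic energy at B3LYP-D3(BJ)/def2-SVP in the gas phase.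

The same geometries also serve for a comparison of levels. On the geometries optimised at B3LYP-D3(BJ)/def2-SVP, the saddle point's and those of the minima on both sides, the barrier in electronic energy above the reactant at its lowest located minimum in the gas phase comes to 31.4 kcal/mol at B3LYP-D3(BJ)/def2-SVP, 28.8 kcal/mol at B3LYP-D3(BJ)/def2-TZVP, 37.9 kcal/mol at PBE0-D3(BJ)/def2-SVP, 38.0 kcal/mol at ωB97X-D/def2-TZVP and 37.6 kcal/mol at ωB97M-V/def2-TZVP. In electronic energy in the gas phase, the change from B3LYP-D3(BJ)/def2-SVP to B3LYP-D3(BJ)/def2-TZVP//B3LYP-D3(BJ)/def2-SVP lowers the barrier, counted from the reactant at its lowest located minimum, by 2.6 kcal/mol. In electronic energy in the gas phase, the change from B3LYP-D3(BJ)/def2-SVP to PBE0-D3(BJ)/def2-SVP//B3LYP-D3(BJ)/def2-SVP raises the barrier, counted from the reactant at its lowest located minimum, by 6.5 kcal/mol. In electronic energy in the gas phase, the change from B3LYP-D3(BJ)/def2-SVP to ωB97X-D/def2-TZVP//B3LYP-D3(BJ)/def2-SVP raises the barrier, counted from the reactant at its lowest located minimum, by 6.6 kcal/mol.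

The path closes with a reaction energy that comes to 3.7 kcal/mol in electronic energy between the minima at the two ends of the path at ωB97M-V/def2-TZVP//B3LYP-D3(BJ)/def2-SVP in the gas phase. The geometry's own level has a reaction energy that comes to -0.2 kcal/mol in electronic energy between the minima at the two ends of the path at B3LYP-D3(BJ)/def2-SVP in the gas phase. The products stand at a reaction energy that comes to 6.6 kcal/mol in electronic energy between the separate, relaxed molecules of the two sides at ωB97M-V/def2-TZVP//B3LYP-D3(BJ)/def2-SVP in the gas phase. The blind forecast of -30.0 kcal/mol for the reaction energy in electronic energy between the separate, relaxed molecules of the two sides at ωB97M-V/def2-TZVP//B3LYP-D3(BJ)/def2-SVP in the gas phase lies 36.6 kcal/mol under the calculated value.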